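`N[CH2:7][CH2:1][N:3]=[O:4]>>N[CH2:7][N+:3]([O-:4])=[CH2:1]`

Of the nitroso group at the chain's end, is it the oxygen whose charge changes most on the way to the transition state?

As drawn, the reactant `N[CH2:7][CH2:1][N:3]=[O:4]` is a two-carbon chain with a primary amine at one end and a nitroso group at the other. The product `N[CH2:7][N+:3]([O-:4])=[CH2:1]` is a nitrone with a terminal methylene on nitrogen, and the aminomethyl group now sits on that same nitrogen. One bond forms, C7-N3, and one bond breaks, C1-C7.

Reactant end of the path, transition state, product end: in that order, the labelled atoms' IAO charges, at B3LYP-D3(BJ)/def2-SVP, in e: O4 -0.23, -0.46, -0.50; N3 0.07, 0.03, 0.27; C7 -0.12, -0.07, -0.06; C1 -0.19, -0.25, -0.30.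

O4 is the terminal oxygen of the nitroso group, bonded to N3 alone, and in the calculation on the way to the transition state O4 has become more negative by 0.23 e: the largest such shift among the labelled atoms. In the drawing O4 is no end of C1-C7; it sits one atom away from it, joined through N3 to C1.

By the transition state about half of the shift in charge on the labelled atoms has taken place.

Bond by bond, the Wiberg order (IAO basis, at B3LYP-D3(BJ)/def2-SVP) at the reactant end of the path, the transition state, the product end: C7-N3 0.01, 0.22, 0.84; C1-C7 0.97, 0.27, 0.00; N3-O4 1.92, 1.48, 1.34; C1-N3 1.00, 1.45, 1.58.

C1-C7 is the carbon-carbon bond of the chain, between the methylene that holds the nitroso nitrogen and the methylene that holds the amine. C7-N3 joins that amine-bearing methylene to the nitroso nitrogen, and with C1 these atoms make up the three-membered ring of the transition state. The computed bond orders show that of the bonds that form or break, C1-C7, which breaks, has come furthest at the transition state, 72% of its change in bond order, and C7-N3, which forms, least, 25%.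

The synchronicity at the transition state is 0.52: it is counted only over the bonds that form or break (C7-N3 and C1-C7), not over those that only change their order, and 1 would mean that all of them have gone through the same share of their change in bond order.

For the migration of the aminomethyl group from carbon to nitrogen, the calculation finds a barrier in electronic energy above the minimum at the reactant end of the path at ωB97M-V/def2-TZVP//B3LYP-D3(BJ)/def2-SVP in the gas phase that comes to 49.6 kcal/mol.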